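We begin with the groups around the reacting atoms in the step as drawn: `CC1[C@]23C[C@@H](CCC(=C3C(=O)C=1)COC(C)=O)[C:2](C(=O)O2)=[CH2:8].F[C:5](F)F>>C1([C:2]([CH2:8][C:5](F)(F)F)[C@@H]2CCC(=C3C(=O)C=C([C@@]3(O1)C2)C)COC(=O)C)=O`. In the substrate C8 is a methylene end, doubly bonded to C2. C2 carries a carbonyl carbon, whose oxygen closes a ring, and a ring carbon bearing one hydrogen. In the trifluoromethyl radical C5 bears three fluorines. Which bonds change? C8-C5 is the new bond, and C8-C2 drops to a single bond. In the product C2 is the radical carbon.

In kind, the step is an addition of a carbon radical at the unsubstituted end of an alkene that bears a carbonyl group.

From these structures the forecaster reasoned that an electrophilic, highly reactive radical should add to an alkene with very little activation. It argued that the carbonyl would give such a radical less charge-transfer help, but it expected the alkyl substitution at C2 and the stability of the product radical to offset this. The forecaster pictured the radical weakly bound against the alkene or the carbonyl, and it reasoned that this binding would add to the barrier. The forecaster judged the step strongly exothermic, since a weak pi bond would be traded for a strong sigma bond. It reasoned that the transition state should be early and reactant-like, with C8-C5 remaining long.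

Now we turn to the transition state. For the forming bond the saddle point shows C8-C5 at 2.51 Å in the transition state. The forecast of 2.35 Å for C8-C5 is 0.16 Å shorter than the calculated value. For the bond between C8 and C2 we set C8-C2 at 1.33 Å at the reactant end of the path beside a C8-C2 distance of 1.34 Å in the transition state.

How high is the saddle point? Barriers start from the partners' complex, as gas-phase electronic energy. The origin of structures and energies is OrbMol v2 (a neural network potential). The climb comes out as a 1.6 kcal/mol barrier. The blind forecast of 3.5 kcal/mol for the barrier lies 1.9 kcal/mol over the calculated value. Just one starting conformer and arrangement of the partners was followed.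

On the product side we find a C8-C5 distance of 1.51 Å at the path's product end beside C8-C2 at 1.49 Å in the path's last minimum. For the whole step the computation yields a -42.1 kcal/mol reaction energy between the two end minima. The potential was fitted to ωB97M-V with def2-TZVPD.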